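`C/[C:5]([CH3:8])=[CH:6]/[N-:10][N+:9]#[C:1]C(F)(F)F`

H8-C1 has to form and H8-C8 has to break in `C/[C:5]([CH3:8])=[CH:6]/[N-:10][N+:9]#[C:1]C(F)(F)F>>C[C:5](=[CH2:8])/[CH:6]=[N:10]\[N:9]=[CH:1]\C(F)(F)F`. Nothing is added and nothing leaves, so the two sides are isomers. On the left of the arrow H8 is bonded to C8, one of the two methyl carbons on C5. C5 is doubly bonded to C6, and C6 is bonded to N10, which bears the formal negative charge. N10 is bonded to N9, which bears the formal positive charge, and N9 is triply bonded to C1, the carbon that carries the trifluoromethyl group. The chain from C8 to C1 therefore runs through C5, C6, N10 and N9, and H8 has to cross from one end of that chain to the other.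

On the right of the arrow no atom bears a formal charge. C8 is now a methylene end: C8-C5 rises to a double bond. C5-C6 drops to a single bond, and C6-N10 rises to a double bond. C1 carries the former H8 and its trifluoromethyl group and is doubly bonded to N9. N10-N9 is drawn single on both sides, and the second methyl group on C5 stays as it is.

The step drawn here, read from left to right, is a [1,6] shift of hydrogen from a methyl group, cis to the dipole on the far carbon of the vinyl group, to the nitrile carbon of an N-vinyl nitrile imine, giving an azine. This shift is one of two rival steps of this nitrile imine, and this calculation does not show it to beat the other, ring closure to a 4H-pyrazole.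

Now the path itself. What follows is electronic energy at B3LYP-D3(BJ)/def2-SVP in the gas phase, with each barrier counted from the minimum at the reactant end of the path, wherever nothing else is named. The bond orders are of Wiberg's kind, in the IAO basis.

The atom to watch is H8, between C8 and C1. 26% of the way along the stretch of the path in which the bonds change, the electronic energy at B3LYP-D3(BJ)/def2-SVP in the gas phase lies 15.2 kcal/mol above the minimum at the reactant end of the path; H8-C1 measures 1.80 Å (bond order 0.10), H8-C8 measures 1.12 Å (0.84).

Where does the transition state lie on this stretch? The transition state comes at 55% of the stretch of the path in which the bonds change.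

What do H8-C1 and H8-C8 look like at the transition state? 55% of the way along the stretch of the path in which the bonds change, the electronic energy at B3LYP-D3(BJ)/def2-SVP in the gas phase lies 22.3 kcal/mol above the minimum at the reactant end of the path; H8-C1 measures 1.39 Å (bond order 0.42), H8-C8 measures 1.34 Å (0.50).

Is that place early or late? Early or late is judged here by the bond orders: on average the two forming and breaking bonds have come 47% of their way at the transition state (early under 40%, late over 60%), which makes it central; the place on the way, in per cent of the stretch, is a second measure. The path has a single stage.

How high is the transition state? In the calculation the climb comes to a 22.3 kcal/mol barrier at B3LYP-D3(BJ)/def2-SVP in the gas phase, in electronic energy, above the minimum at the reactant end of the path, set beside a 23.4 kcal/mol barrier at ωB97M-V/def2-TZVP//B3LYP-D3(BJ)/def2-SVP in the gas phase, in electronic energy, above the minimum at the reactant end of the path.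

Now the bond to look at is H8-C1, on the carbon that carries the trifluoromethyl group. 97% of the way along the stretch of the path in which the bonds change, the electronic energy at B3LYP-D3(BJ)/def2-SVP in the gas phase lies 5.9 kcal/mol above the minimum at the reactant end of the path; H8-C1 measures 1.10 Å (bond order 0.86), H8-C8 measures 2.00 Å (0.04).

At 97% of that stretch the path is not yet at its end: the energy there lies 29.5 kcal/mol above the minimum at the product end of the path. The calculation gives a reaction energy of -23.6 kcal/mol at B3LYP-D3(BJ)/def2-SVP in the gas phase, in electronic energy, between the minima at the two ends of the path.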